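The forecaster thought first of a nitrogen that migrates across a cumulated system. What can be read off the drawing itself? In `C=[N:5][CH:3](O)[N:2]=[C:7]=O` the nitrogen N5 is bonded to C3, the carbon that also bears the hydroxyl group and N2. N2 in turn is doubly bonded to C7, the carbon of the isocyanate group. In `C=[N:5][C:7](=O)/[N:2]=[CH:3]/O` N5 is attached to C7. The bond N5-C7 forms and C3-N5 breaks, while C3-N2 rises to a double bond and N2-C7 drops to a single bond. The reacting atoms N5, C3, N2 and C7 make up a ring of four atoms at the transition state.

How high did the forecaster place the barrier, and on what grounds? The forecaster reasoned that the lone pair on N5 would find the isocyanate carbon an easy target. It reasoned that the hydroxyl oxygen could push electron density toward C3 as the nitrogen leaves. The forecaster argued that a ring so small should give poor orbital overlap, so the cost of passage was expected to stay high in spite of the lone-pair help. As for the geometry, the forecaster assumed that the making of the new bond would run ahead of the breaking of the old one. The forecaster pictured both changing bonds as stretched at the saddle point, and it thought that the arrangement would be balanced between the two ends, a central transition state.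

What has to be known now is where the atoms stand at the saddle point. For the new bond the optimised structure has an N5-C7 distance of 1.53 Å at the transition state, to be set beside an N5-C7 distance of 1.43 Å at the product end of the path. On this distance, the blind forecast of 1.85 Å for N5-C7 at the transition state was 0.32 Å too long. And the bond that is given up? Starting from a C3-N5 distance of 1.46 Å at the reactant end of the path, it reaches a C3-N5 distance of 1.78 Å at the transition state. The forecast of 1.95 Å for C3-N5 was 0.17 Å too long.

Lengths alone do not tell how far each bond has changed, and that calls for bond orders. A word on their meaning: the charges are IAO charges and the bond orders are of Wiberg's kind, in the IAO basis, at B3LYP-D3(BJ)/def2-SVP. The saddle point shows N5-C7 with a bond order of 0.81 at the transition state and C3-N5 with a bond order of 0.56. Counted as progress, N5-C7 stands at 80% of its change in bond order, whereas C3-N5 stands at 43% of its change in bond order. In the calculation, on average the two forming and breaking bonds stand at 61% of their change in bond order. Where along the path does that put the saddle point? The blind forecast that the transition state would be central does not hold: the transition state is late.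

There remains the height of the climb, and the convention must be fixed beforehand: energies are given in electronic energy at ωB97M-V/def2-TZVP//B3LYP-D3(BJ)/def2-SVP in the gas phase, unless something else is named, and a barrier is counted from the minimum at the reactant end of the path. How much do the functionals differ? Computed with one of them, the step has a barrier in electronic energy above the minimum at the reactant end of the path at M06-2X/def2-TZVP//B3LYP-D3(BJ)/def2-SVP in the gas phase that comes to 31.6 kcal/mol. The other single-point calculation finds a barrier in electronic energy above the minimum at the reactant end of the path at ωB97M-V/def2-TZVP//B3LYP-D3(BJ)/def2-SVP in the gas phase that comes to 29.9 kcal/mol. Regarding that height, the blind forecast of 28.0 kcal/mol for the barrier in electronic energy above the minimum at the reactant end of the path at ωB97M-V/def2-TZVP//B3LYP-D3(BJ)/def2-SVP in the gas phase was 1.9 kcal/mol too low, which counts as a hit.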